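`COC[C:5]1=[CH:9][C:7](=O)[C@H:8]1Cl`

Let us start with the four-membered ring on the board. C8 carries the chlorine and a hydrogen, and it is bonded to the carbonyl carbon C7 and to C5. C5 carries the methoxymethyl group and is double-bonded to C9, which carries a hydrogen and closes the ring at C7. On the board we write `COC[C:5]1=[CH:9][C:7](=O)[C@H:8]1Cl>>COC/[C:5]([CH:9]=[C:7]=O)=[CH:8]\Cl`.

As drawn, from left to right, this step is an electrocyclic ring opening of a cyclobutenone to a vinylketene.

We read across the arrow bond by bond. C7-C8 breaks. C7-C9 rises to a double bond, C5-C8 rises to a double bond, and C9-C5 drops to a single bond. All four ring bonds take part, so the right-hand side has an open chain. The methoxymethyl group stays on C5, the chlorine stays on C8, and the oxygen stays on C7.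

The calculation locates the saddle point and the minima on both sides at B3LYP-D3(BJ)/def2-SVP; every other level here is a single point on those geometries. How high is this saddle point? How far does its height differ from one level to the next? What follows is electronic energy at B3LYP-D3(BJ)/def2-SVP in the gas phase wherever nothing else is named, with each barrier counted from the reactant at its lowest located minimum.

We take the differences before the barriers. We begin with the level that shares the basis set of the geometry: set against B3LYP-D3(BJ)/def2-SVP, PBE0-D3(BJ)/def2-SVP//B3LYP-D3(BJ)/def2-SVP raises the barrier, counted from the reactant at its lowest located minimum, by 2.6 kcal/mol, both in electronic energy in the gas phase. Beside it we write the second single point: set against B3LYP-D3(BJ)/def2-SVP, PBE0-D3(BJ)/def2-TZVP//B3LYP-D3(BJ)/def2-SVP raises the barrier, counted from the reactant at its lowest located minimum, by 1.8 kcal/mol, both in electronic energy in the gas phase. For the third single point, set against B3LYP-D3(BJ)/def2-SVP, ωB97X-D/6-311+G(d,p)//B3LYP-D3(BJ)/def2-SVP raises the barrier, counted from the reactant at its lowest located minimum, by 4.6 kcal/mol, both in electronic energy in the gas phase.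

Now we can write the heights themselves in one line across the board: with the saddle point and the minima on both sides kept as optimised at B3LYP-D3(BJ)/def2-SVP, the barrier in electronic energy above the reactant at its lowest located minimum in the gas phase comes to 21.9 kcal/mol at B3LYP-D3(BJ)/def2-SVP, 24.5 kcal/mol at PBE0-D3(BJ)/def2-SVP, 23.7 kcal/mol at PBE0-D3(BJ)/def2-TZVP and 26.6 kcal/mol at ωB97X-D/6-311+G(d,p).

Where does the right-hand side of the arrow stand against the left? At the level of the geometry we write down a -6.4 kcal/mol reaction energy in electronic energy between the separate, relaxed molecules of the two sides at B3LYP-D3(BJ)/def2-SVP in the gas phase. Beside that stands a -2.1 kcal/mol reaction energy in electronic energy between the separate, relaxed molecules of the two sides at PBE0-D3(BJ)/def2-SVP//B3LYP-D3(BJ)/def2-SVP in the gas phase. Next comes a -2.1 kcal/mol reaction energy in electronic energy between the separate, relaxed molecules of the two sides at PBE0-D3(BJ)/def2-TZVP//B3LYP-D3(BJ)/def2-SVP in the gas phase. The last entry on the board is a -0.5 kcal/mol reaction energy in electronic energy between the separate, relaxed molecules of the two sides at ωB97X-D/6-311+G(d,p)//B3LYP-D3(BJ)/def2-SVP in the gas phase.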